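What happens to the bonds of the step `C[c:9]1nc[cH:4][n:2][n:1]1.CN(C)C(=O)[C:5]#[CH:7]>>CN(C)C(=O)[c:5]1[c:9](C)nc[cH:4][cH:7]1.[N:2]#[N:1]`, and how does this step stand within its class? On the left, `C[c:9]1nc[cH:4][n:2][n:1]1` is a triazine, a six-membered ring of three carbons and three nitrogens. Its reacting carbon C9 bears a methyl group and lies between N1 and the unlabelled ring nitrogen. Its reacting carbon C4 bears one hydrogen and lies between N2 and the unlabelled ring carbon, and N1 and N2 are bonded to each other. The alkyne `[CH:7]#[C:5]C(=O)N(C)C` has C5 bearing the dimethylamide group through its carbonyl carbon, and C7 bearing one hydrogen. As drawn, from left to right, this step is a Diels-Alder reaction of a triazine or pyridazine with an alkyne in which dinitrogen leaves in the same kinetic step. From the saddle point the path followed at this level leads down to the aromatic ring and dinitrogen and passes the bicyclic adduct's geometry without stopping at a minimum. Two molecules stand on the product side. The new bonds are C9-C5 and C4-C7, and the bonds gone are C9-N1 and N2-C4. The molecule `C[c:9]1nc[cH:4][cH:7][c:5]1C(=O)N(C)C` is a pyridine: its six-membered ring runs from C9 to C5, C7 and C4, then through the unlabelled carbon and the unlabelled nitrogen back to C9. The two alkyne carbons are now neighbouring ring atoms, and the methyl group stands next to the dimethylamide group. The molecule `[N:2]#[N:1]` is dinitrogen, made of N1 and N2, which are joined by a triple bond. One set of geometries, optimised at B3LYP-D3(BJ)/def2-SVP, serves both levels; a reaction energy is the difference between the separate, relaxed molecules of the two sides; electronic energies in the gas phase are used throughout. At M06-2X/def2-TZVP this step's reaction energy is -99.4 kcal/mol; at ωB97M-V/def2-TZVP it is -100.5 kcal/mol: the reaction energy shifts by -1.1 kcal/mol. Within the class, over 156 counted steps, the shift has its median at -1.3 kcal/mol; -2.0 kcal/mol to -0.8 kcal/mol holds eight of ten; this step, one of those counted, lies inside that span. Given a further step of the class, the class's rule gives its reaction energy at ωB97M-V/def2-TZVP as the one at M06-2X/def2-TZVP less 1.3 kcal/mol, usually to within 0.7 kcal/mol (how far the span above reaches from its median); such a margin covers the move from one level to the other and says nothing of the error left at the second. On this step: -99.4 kcal/mol less 1.3 kcal/mol gives -100.7 kcal/mol; the value computed at ωB97M-V/def2-TZVP is -100.5 kcal/mol, a gap of 0.2 kcal/mol, inside the margin.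

How often such an estimate holds was counted on some computed cases of the class; for further cases it may hold less often.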